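Where exactly do the two hydrogens sit at the transition state of this step?

The drawing, for later me: `COc1ccc([C@@H]2CC(=O)c3c(cc(O)c([C@@H]4CCCC[N@H+:3]4[C@:9](Oc4ccccc4)(OC(C)(C)C)[O-:8])c3O)O2)cc1O.c1cc[nH:1][c:7](c1)=[O:5]>>c1c(cccc1)O[C@@:9](OC(C)(C)C)([OH:8])[N:3]1[C@@H](CCCC1)c1c(cc2O[C@@H](CC(c2c1O)=O)c1ccc(OC)c(O)c1)O.[n:1]1[c:7]([OH:5])cccc1`

What happens here is a proton relay through 2-pyridone that turns a zwitterionic tetrahedral adduct into the neutral form.

Left side. In the substrate, N3 bears H3 and a formal plus charge, and it is bonded to C9. Besides N3, C9 carries O8, with a formal minus charge, a phenoxy oxygen and a tert-butoxy oxygen. The nitrogen ring of the substrate has six members. In the pyridone, N1 bears H1, and C7 bears O5 as a carbonyl oxygen.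

Right side. N3 is neutral and has lost H3, O8 bears the former H1, N1 has lost H1, and O5 bears the former H3. Two bonds form, O8-H1 and H3-O5. Two break, N3-H3 and N1-H1. In the drawing O5-C7 drops to a single bond.

Open questions. Is H3 nearer to N3 or to O5 at the saddle? Is H1 nearer to N1 or to O8? What do the bonds on C9 do, drawn single on both sides? How high is the climb?

Baseline for the two bonds that break: the optimised structure shows an N3-H3 distance of 1.03 Å at the start of the path and an N1-H1 distance of 1.04 Å at the path's start.

The saddle point has 1.04 Å for O8-H1 and 1.30 Å for H3-O5 and 1.21 Å for N3-H3 and 1.57 Å for N1-H1 in the transition state.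

For the two new bonds, the optimised structure on the right has O8-H1 at 1.00 Å at the product end and an H3-O5 distance of 1.00 Å at the end of the path.

Lengths alone leave open how far each bond has changed, so on to bond orders. The bond orders are of Wiberg's kind, computed with GFN2-xTB.

Around H1, the computation returns O8-H1 with a bond order of 0.68 in the transition state and N1-H1 with a bond order of 0.17.

Around H3, the same structure has N3-H3 with a bond order of 0.52 and H3-O5 with a bond order of 0.35.

On C9 the saddle point has C9-O8 with a bond order of 1.07 and N3-C9 with a bond order of 0.86.

In the pyridone part, the saddle point has O5-C7 with a bond order of 1.32.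

Now the energies. Energies are gas-phase electronic energy, measured from the reactant-side minimum, unless noted; in that minimum the molecules lie together as one complex.

Behind both energies and geometries stands a neural network potential named OrbMol v2.

The height comes out as a barrier of 9.6 kcal/mol. The path was followed from a single starting conformer.

Where does the step finish? For the whole step, the calculation shows a reaction energy of 4.6 kcal/mol, between the two end minima, with the products still together as one complex. The potential aims to copy ωB97M-V with def2-TZVPD. A correction fitted to DFT on steps of this kind lowered the energy of the saddle point by three tenths of a kcal/mol.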